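`[CH2:6]=[N+:2]=[N-:7].Fc1cc(F)cc([C:9]#[N:1])c1>>Fc1cc(F)cc([C:9]2=[N:1][N:7]=[N:2][CH2:6]2)c1`

`[CH2:6]=[N+:2]=[N-:7].FC(F)(F)[C:9]#[N:1]>>FC(F)(F)[C:9]1=[N:1][N:7]=[N:2][CH2:6]1`

As drawn, from left to right, either reaction is a 1,3-dipolar cycloaddition of a diazo compound to a cyano group.

The same diazo compound, diazomethane, reacts in both: its methylene carbon C6 is bonded to the central nitrogen N2, which carries the formal positive charge, and N2 is bonded to the terminal nitrogen N7, which carries the formal negative charge. Its partner in each reaction holds a cyano group, with C9 triple-bonded to N1. In both reactions C6-C9 and N7-N1 are new bonds. No bond breaks as drawn; C6-N2 drops to a single bond, and C9-N1 drops to a double bond. The one group that is changed sits on C9, an atom that gains a bond. In the 3,5-difluorophenyl member this group is a benzene ring attached through one ring carbon, with fluorine atoms on both positions meta to C9. In the trifluoromethyl member it is a carbon atom bearing three fluorine atoms. Each product is a five-membered ring of three nitrogen atoms and two carbon atoms, with N1, N7 and N2 in a row and the group still on C9.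

Each structure is the one optimised at B3LYP-D3(BJ)/def2-SVP, whatever the level of its energy; the kind of energy and the medium stay the same throughout: electronic energy, in the gas phase; the zero of both barriers is the separated molecules; two barriers that lie 1.0 kcal/mol or less apart count as too close to call.

For the 3,5-difluorophenyl member the barrier at M06-2X/def2-TZVP is 21.8 kcal/mol, for the trifluoromethyl member it is 11.2 kcal/mol: the two lie 10.6 kcal/mol apart, and the trifluoromethyl member has the lower barrier.

At ωB97M-V/def2-TZVP the calculation gives 20.3 kcal/mol for the 3,5-difluorophenyl member and 10.4 kcal/mol for the trifluoromethyl member: the trifluoromethyl member has the lower barrier, by 9.9 kcal/mol.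

Between M06-2X/def2-TZVP and ωB97M-V/def2-TZVP the two barriers move by -1.5 kcal/mol (the 3,5-difluorophenyl member) and -0.8 kcal/mol (the trifluoromethyl member); with its sign, as the trifluoromethyl member's barrier less the 3,5-difluorophenyl member's, the gap reads -10.6 kcal/mol and then -9.9 kcal/mol: a move of 0.7 kcal/mol.

With 47 pairs of 39 reactions of this class counted, the same change of level moves a barrier by 1.3 kcal/mol in the median and a pair's gap by 0.4 kcal/mol, sizes without sign; eight of ten gaps move by 1.2 kcal/mol or less; counted over the 37 pairs whose gap is called at M06-2X/def2-TZVP: the same order at ωB97M-V/def2-TZVP in 35, the other order in none, too close to call in 2; this pair is among those counted.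

As for a further pair of this class, the estimate of the gap at ωB97M-V/def2-TZVP is the gap at M06-2X/def2-TZVP, to within 1.2 kcal/mol in eight cases of ten; a single barrier is another matter: its median move, 1.3 kcal/mol, is at least twice the gap's, 0.4 kcal/mol; none of these numbers says how accurate either level is.

For this pair the gap's move is 0.7 kcal/mol: within the 1.2 kcal/mol that covers eight cases of ten; the order of the two holds, with the trifluoromethyl member the lower at M06-2X/def2-TZVP as at ωB97M-V/def2-TZVP.

How often such an estimate holds was counted on some computed cases of the class; for further cases it may hold less often.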